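Which bonds have to be made and broken in `CC[N+:5](=[CH2:7])[O-:4].CN(C)C(=O)[C:6]#[N:1]>>CC[N:5]1[CH2:7][N:1]=[C:6](C(=O)N(C)C)[O:4]1`? As drawn, from left to right, this step is a 1,3-dipolar cycloaddition of a nitrone to a cyano group. The bonds to be made are C7-N1 and O4-C6, and no drawn bond is broken outright. The nitrone `CC[N+:5](=[CH2:7])[O-:4]` brings C7, a methylene carbon double-bonded to N5, and O4, which is single-bonded to N5 and carries the formal negative charge. N5 carries the formal positive charge and an ethyl group. The second reactant, `CN(C)C(=O)[C:6]#[N:1]`, brings the cyano group, with C6 triple-bonded to N1. C6 also bears the carbonyl carbon of a dimethylamide group, and N1 is terminal. The methylene end of the nitrone joins the nitrogen of the cyano group, and the oxygen of the nitrone joins its carbon. C7-N5 drops to a single bond. N1-C6 is a triple bond in the reactant and a double bond in the product. The product `CC[N:5]1[CH2:7][N:1]=[C:6](C(=O)N(C)C)[O:4]1` is a ring of five atoms, in the order N5, C7, N1, C6, O4, and it bears no formal charges. The level is B3LYP-D3(BJ)/def2-SVP throughout, and the kind of energy is electronic; every barrier is taken from the separated molecules; no structure was relaxed in a solvent model: each such model acts on the gas-phase geometries as they are. This step's barrier is 5.4 kcal/mol in the gas phase and 7.5 kcal/mol in a conductor-like polarizable continuum model of toluene, a shift of +2.1 kcal/mol with the change of medium. With 56 steps of this class counted, this change of medium moves the barrier by +2.2 kcal/mol in the median; +0.9 kcal/mol to +3.3 kcal/mol covers eight of ten steps; this step, itself counted, lies within that span. Turning to a further step of this class, the class's rule gives that step's barrier in the conductor-like model of toluene as the one in the gas phase plus 2.2 kcal/mol; the margin that goes with the estimate is 1.3 kcal/mol (so far does the span reach from its median); the margin is on the shift alone, not on how true the continuum model is; at 1.3 kcal/mol the margin is over half of the median's 2.2 kcal/mol: the rule says which way the barrier shifts rather than how far. With this step's own numbers the rule reads 5.4 kcal/mol plus 2.2 kcal/mol, or 7.6 kcal/mol; the barrier computed in the conductor-like model of toluene is 7.5 kcal/mol, a distance of 0.1 kcal/mol, inside the margin; without the 2.2 kcal/mol of the rule the gap is 2.1 kcal/mol.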